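Here is the step as drawn, `COc1ccc([C:4]2=[C:1](Cl)[C:10](=[O:7])[C:2](=[O:3])[O:6]2)cc1>>COc1ccc([C:4]([C:1](Cl)=[C:10]=[O:7])=[O:6])cc1.[C-:2]#[O+:3]`, and you start with the groups at its reacting atoms. C4 carries a para-methoxyphenyl group, C1 carries a chlorine, C10 carries the carbonyl oxygen O7, and C2 carries the carbonyl oxygen O3. The step drawn here, read from left to right, is a loss of carbon monoxide from a furan-2,3-dione to an alpha-oxoketene.

What is the reactant, then? It is a single five-membered ring attached to the aryl group, with O6 as its one ring heteroatom. Walk round the ring and you meet C4, C1, C10, C2 and O6, and O6 closes back onto C4. The ring has one carbon-carbon double bond, C1-C4. The two carbonyl carbons, C10 and C2, stand side by side, joined by C2-C10, and O6 links C2 to C4.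

What has to go? Two bonds break, and both of them end at C2: O6-C2 and C2-C10. C2 leaves the ring with O3 still on it.

Which of the remaining bonds change as drawn? O6-C4 rises to a double bond. C1-C4 drops to a single bond. C10-C1 rises to a double bond. C2-O3 rises to a triple bond.

And what do you have at the end? The main product, `COc1ccc([C:4](=[O:6])[C:1](Cl)=[C:10]=[O:7])cc1`, is open-chained, and the aryl ring is the only ring left in it. Its new features are a ketone at C4 and a ketene unit across C1 and C10, with the chlorine on C1 and O7 on C10. The other product is carbon monoxide, `[C-]#[O+]`.

Gas phase, electronic energies, barriers from the reactant at its lowest located minimum; the geometries come from B3LYP-D3(BJ)/def2-SVP. From M06-2X/def2-TZVP to ωB97M-V/def2-TZVP this step's barrier goes from 35.9 kcal/mol to 34.0 kcal/mol: by -1.9 kcal/mol. The class's own record, 219 steps computed alike: a median move of -1.0 kcal/mol, eight of ten from -1.5 kcal/mol to -0.4 kcal/mol: this step lies under the lower end of that span. What to allow for on a next step of this class computed alike: 0.6 kcal/mol around the barrier at M06-2X/def2-TZVP with the class's median added, as in eight of ten or more of these steps. On this step itself 35.9 kcal/mol with the median added gives 34.9 kcal/mol, 0.9 kcal/mol from the 34.0 kcal/mol at ωB97M-V/def2-TZVP: outside that allowance.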